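`O=c1o[cH:8][cH:1][cH:3][c:4]1F.CO[C:2]#[C:7]C`

On the pyrone `O=c1o[cH:8][cH:1][cH:3][c:4]1F`, C4 bears the fluorine and is bonded to the lactone carbonyl carbon, while C8 is bonded to the ring oxygen. The alkyne partner carries a methyl group on C7 and the varied group on C2: methoxy in `CC#COC`, bromo in `CC#CBr`. Drawn in full, the methoxy reaction is `O=c1o[cH:8][cH:1][cH:3][c:4]1F.CO[C:2]#[C:7]C>>CO[C:2]1=[C:7](C)[C@H:8]2OC(=O)[C@:4]1(F)[CH:3]=[CH:1]2`, and the bromo reaction is `O=c1o[cH:8][cH:1][cH:3][c:4]1F.C[C:7]#[C:2]Br>>C[C:7]1=[C:2](Br)[C@:4]2(F)C(=O)O[C@H:8]1[CH:1]=[CH:3]2`. In each, C4-C2 and C8-C7 form, and the alkyne comes to bridge C4 and C8 of the pyrone. C3-C1 gains double-bond character, C3-C4 and C1-C8 become single bonds, and C2-C7 drops from a triple to a double bond. The changed group stands directly on an atom that gains a bond, and the new partner of that atom is the fluorinated carbon.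

The forecaster reasoned that the lactone ring and the fluorine left the pyrone electron-poor, and that it would pair best with a partner able to donate electron density. In the methoxy alkyne the oxygen lone pair should feed the triple bond and raise its filled orbital. The forecaster thought that C7 would become the electron-rich end and C2 the electron-poor one, which would pair complementary ends with the pyrone. Bromine was thought to conjugate poorly with the triple bond. The forecaster reasoned that the bromo alkyne would stay mildly polarized with a lower filled orbital. The forecaster expected the methoxy member to have the lower barrier by a stated margin.

What follows is electronic energy at ωB97M-V/def2-TZVP on geometries from B3LYP-D3(BJ)/def2-SVP in the gas phase wherever nothing else is named, with each barrier counted from the separated molecules. The blind forecast that the methoxy member would have the lower barrier holds: the barrier in electronic energy above the separated molecules at ωB97M-V/def2-TZVP//B3LYP-D3(BJ)/def2-SVP in the gas phase for the methoxy member, 21.2 kcal/mol, is lower than that for the bromo member, 22.8 kcal/mol. As for the size of the gap, the blind forecast of 4.0 kcal/mol for the gap by which the methoxy member would lie below the other, both barriers taken in electronic energy above the separated molecules at ωB97M-V/def2-TZVP//B3LYP-D3(BJ)/def2-SVP in the gas phase, came out 2.4 kcal/mol too large. Put as one difference, the barrier in electronic energy above the separated molecules at ωB97M-V/def2-TZVP//B3LYP-D3(BJ)/def2-SVP in the gas phase of the bromo member lies 1.6 kcal/mol above that of the methoxy member.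

Each transition state can now be read bond by bond. By bond order is meant the Wiberg bond order in the IAO basis, at B3LYP-D3(BJ)/def2-SVP. C2 bears the changed group, and the bond to ask about at the outset is C4-C2. The two members are about the same in the mean share of their change in bond order that the two forming bonds have made and the share of its change in bond order that C4-C2 has made, all at the transition state. The other forming bond, C8-C7, starts at the methyl-bearing end of the alkyne, and here the share of its change in bond order that C8-C7 has made at the transition state of the methoxy member, 40%, is larger than that at the transition state of the bromo member, 33%. On how evenly the two bonds change, the synchronicity at the transition state of the methoxy member, 0.73, is smaller than that at the transition state of the bromo member, 0.88. For the position along the path, the transition state is early in both members.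

The step ends in `COC1=C(C)[C@@H]2C=C[C@@]1(F)C(=O)O2` for the methoxy member and `CC1=C(Br)[C@@]2(F)C=C[C@@H]1OC2=O` for the bromo member, and for these end points the reaction energy in electronic energy between the separate, relaxed molecules of the two sides at ωB97M-V/def2-TZVP//B3LYP-D3(BJ)/def2-SVP in the gas phase for the bromo member, -43.9 kcal/mol, is higher than that for the methoxy member, -45.9 kcal/mol. Finally, the barrier in electronic energy above the separated molecules at B3LYP-D3(BJ)/def2-SVP in the gas phase for the bromo member, 18.1 kcal/mol, is higher than that for the methoxy member, 16.1 kcal/mol.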